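Bonds to make and break in `C/[N+:4]([CH2-:5])=[CH:3]/C#N.N#CC[CH:6]=[CH2:7]>>C[N:4]1[CH2:5][CH2:7][C@@H:6](CC#N)[C@@H:3]1C#N`: C3-C6 and C5-C7 are the ones to make, and the set of bonds to break is empty as drawn. The step drawn here, read from left to right, is a 1,3-dipolar cycloaddition of an azomethine ylide to an alkene.

Left side, two molecules. The ylide is `C/[N+:4]([CH2-:5])=[CH:3]/C#N`: a formal plus charge on N4, which also carries a methyl group, and a formal minus charge on the methylene carbon C5. N4 is drawn double to C3, and C3 bears a cyano group and one hydrogen. The alkene is `N#CC[CH:6]=[CH2:7]`: C7 is its terminal methylene end, and C6 bears one hydrogen and a cyanomethyl group.

Right side, one molecule: `C[N:4]1[CH2:5][CH2:7][C@@H:6](CC#N)[C@@H:3]1C#N`. C3-C6 forms between the cyano-bearing carbon of the ylide and the cyanomethyl-bearing carbon of the alkene. C5-C7 forms between the two methylene ends. The product is a saturated five-membered ring made of N4, C5, C7, C6 and C3. C6-C7 drops to a single bond. The carbon-nitrogen double bond of the ylide is drawn single in the product as well, and the product carries no formal charges. C3 and C6 are stereocentres in the product, each drawn with a defined configuration.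

Both reaction energies are differences between the separate, relaxed molecules of the two sides, product side less reactant side; the geometries, the harmonic frequencies and the energies all come from one level, B3LYP-D3(BJ)/def2-SVP in the gas phase; in this class two molecules become one. This step has an electronic reaction energy of -58.7 kcal/mol; with zero-point energy it stands at -53.3 kcal/mol: a correction of +5.4 kcal/mol. Zero-point energy is what vibrations hold even at absolute zero; where two molecules join, part of their translation and rotation turns into new vibrations, which add to the product side's zero-point energy. Leaving the class aside and counting all 22,029 computed steps in which two molecules become one, none larger than 28 non-hydrogen atoms, the corrections have their median at +4.5 kcal/mol; +3.4 kcal/mol to +5.6 kcal/mol holds four in five; for a similar step of a class not counted here: add 4.5 kcal/mol to its electronic reaction energy; margin 1.1 kcal/mol. That margin comes from the classes counted, most of them cycloadditions, and holds less often outside them. For the 449 steps counted in this class alone the correction has a median of +5.2 kcal/mol and spans +4.6 kcal/mol to +6.3 kcal/mol in four cases of five; this step lies inside that range. On a further step of the class the estimate of the reaction energy with zero-point energy is its electronic reaction energy plus 5.2 kcal/mol, give or take 1.1 kcal/mol, that range's farthest reach from its median; both margins are on the correction between the two kinds of energy, neither on the level's own error. On this step, by the count of molecules alone, -58.7 kcal/mol plus 4.5 kcal/mol gives -54.2 kcal/mol, 0.9 kcal/mol from the computed -53.3 kcal/mol: inside the count's margin of 1.1 kcal/mol. Worked with the class's median, -58.7 kcal/mol plus 5.2 kcal/mol comes to -53.5 kcal/mol, 0.2 kcal/mol from the computed -53.3 kcal/mol, inside the class's margin of 1.1 kcal/mol; the nearer estimate is the class's.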